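Let us start with what the drawing tells us. In `C[CH:4](O)[N:2]=[C:5]=O` the carbon C4 carries four things: a methyl group, a hydroxyl group, the hydrogen H4 and the nitrogen N2. N2 is doubly bonded to C5, and C5 is doubly bonded to a terminal oxygen, so the cumulated unit hangs directly on C4. The product `C[C:4]1(O)[C:5](=O)[NH:2]1` is a three-membered ring made of C4, C5 and N2, with the carbonyl oxygen still on C5 and the methyl and hydroxyl groups still on C4.

Now we read off which bonds must change. C4-C5 forms, and that closes the small ring. C4-H4 breaks, while N2-H4 forms, so the hydrogen moves from carbon to the neighbouring nitrogen in the same step. N2-C5 drops to a single bond. At the saddle point the reacting atoms form a ring of four atoms: C4, H4, N2 and C5.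

We have the saddle point and the minima on both sides of it optimised once, and the other levels are single points on those structures. Before any energy goes on the board, our convention: the level is B3LYP-D3(BJ)/def2-SVP in the gas phase and the energies are given in electronic energy, unless something else is named; a barrier is counted from the minimum at the reactant end of the path.

What is open? How high is the climb to this saddle point? What does the dispersion term do to it? And how far does the number differ when we go to another level?

We take the shifts before the barriers. For the dispersion term, the calculation finds that at B3LYP-D3(BJ)/def2-SVP, in electronic energy, the D3(BJ) dispersion term moves the barrier, counted from the minimum at the reactant end of the path, by 0.7 kcal/mol, which counts as about the same. Next we ask about the other level, and there, in electronic energy in the gas phase, the change from B3LYP-D3(BJ)/def2-SVP to M06-2X/def2-TZVP//B3LYP-D3(BJ)/def2-SVP moves the barrier, counted from the minimum at the reactant end of the path, by 0.4 kcal/mol, which counts as about the same.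

Then the barriers themselves, written side by side on the board: the barrier in electronic energy above the minimum at the reactant end of the path in the gas phase, always with the saddle point and the minima on both sides as optimised at B3LYP-D3(BJ)/def2-SVP, comes to 85.7 kcal/mol at B3LYP-D3(BJ)/def2-SVP, 86.4 kcal/mol at B3LYP/def2-SVP and 85.3 kcal/mol at M06-2X/def2-TZVP.

The reaction energy gets a line of its own, and at the level of the geometry we write down a reaction energy of 33.9 kcal/mol in electronic energy between the minima at the two ends of the path at B3LYP-D3(BJ)/def2-SVP in the gas phase.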